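Notes for later, on this step: `C[N:8]=[N+:5]=[N-:1].CC(C)OC[C:7]#[CH:2]>>CC(C)OC[c:7]1[n:8](C)[n:5][n:1][cH:2]1`.

The forecaster reasoned that the two forming bonds would differ in length at the transition state. The step drawn here, read from left to right, is a 1,3-dipolar cycloaddition of an azide to an alkyne. Partner A is `C[N:8]=[N+:5]=[N-:1]`, which bears N1, N5 and N8, and partner B is `[CH:2]#[C:7]COC(C)C`, which bears C2 and C7. Reading the drawing: N8 carries the methyl group and is bonded to N5, and N5 is bonded to the terminal N1. C7 carries the ether-bearing methylene, and C2 carries the hydrogen. N8-C7 and N1-C2 form, so a ring of five atoms closes.

The forecaster mistook N1 for the more nucleophilic end of the azide, which is in fact the methyl-bearing N8, and reasoned that C2 would be the more electrophilic end of the alkyne, so on that view N1-C2 should be the more advanced bond. The forecaster expected N8-C7 to be the longer one because the methyl group on N8 would meet the ether-bearing carbon on C7. For the barrier, the forecaster argued that the azide would have to bend and that the alkyne would have to distort toward the product geometry. It assumed that the ether-bearing group would activate the alkyne only weakly. Both forming bonds should be only partly made at the saddle point, with the azide still far from its final bent shape. The forecaster concluded that the transition state would be central.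

Now the calculation. The setting, unless another is named: enthalpy, ωB97M-V/def2-TZVP//B3LYP-D3(BJ)/def2-SVP, the gas phase, with a barrier measured from the complex of the two partners.

How much does reshaping the partners cost? On that cost, the electronic distortion energy of partner A at B3LYP-D3(BJ)/def2-SVP in the gas phase, 17.9 kcal/mol, is larger than that of partner B, 7.8 kcal/mol. Against it stands an electronic interaction energy of -15.5 kcal/mol between the two distorted partners at the transition state at B3LYP-D3(BJ)/def2-SVP in the gas phase. Next comes a 10.3 kcal/mol barrier in electronic energy above the separated molecules at B3LYP-D3(BJ)/def2-SVP in the gas phase. The number to carry away is a 20.7 kcal/mol barrier in enthalpy above the complex of the two partners at ωB97M-V/def2-TZVP//B3LYP-D3(BJ)/def2-SVP in the gas phase. The blind forecast of 25.0 kcal/mol for the barrier in enthalpy above the complex of the two partners at ωB97M-V/def2-TZVP//B3LYP-D3(BJ)/def2-SVP in the gas phase proved 4.3 kcal/mol too high. The whole step comes to a -70.4 kcal/mol reaction energy in enthalpy between the minima at the two ends of the path at ωB97M-V/def2-TZVP//B3LYP-D3(BJ)/def2-SVP in the gas phase.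

On to the geometry of the saddle point. The bond at the methyl-bearing nitrogen appears as an N8-C7 distance of 2.19 Å at the transition state. The forecast of 2.30 Å for N8-C7 proved 0.11 Å too long, which counts as a hit. The bond at the terminal carbon appears as an N1-C2 distance of 2.17 Å. The forecast of 2.12 Å for N1-C2 proved 0.05 Å too short, which counts as a hit. For scale, the finished ring has an N8-C7 distance of 1.36 Å at the product end of the path and an N1-C2 distance of 1.36 Å.

How far have the bonds come at that point? The bond orders are of Wiberg's kind, in the IAO basis and the charges are IAO charges, at B3LYP-D3(BJ)/def2-SVP. The two new bonds stand at N8-C7 with a bond order of 0.26 at the transition state and N1-C2 with a bond order of 0.31. The azide chain and the alkyne carry N8-N5 with a bond order of 1.47, N5-N1 with a bond order of 2.10 and C7-C2 with a bond order of 2.54. Partner A holds a net charge of 0.00 e on partner A at the transition state, and partner B holds a net charge of 0.00 e on partner B at the transition state.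

Then the course of the step. Along the path the bonds change in one stage. At the transition state, N1-C2 and N8-C7 are about equally far along, with a synchronicity of 0.97 at the transition state. N8-C7 has covered 21% of the way to its product bond order at the transition state, and N1-C2 has covered 22% of the way to its product bond order. The two forming bonds have made 22% of their change in bond order on average. As for the look of the saddle point as a whole, the blind forecast that the transition state would be central does not hold: the transition state is early.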